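`C[C:7]1=[C:8](Br)[C@@:9]2(F)[C:1](=O)[O:11][C@@H:4]1[CH:10]=[CH:6]2>>O=[C:1]=[O:11].C[c:7]1[cH:4][cH:10][cH:6][c:9](F)[c:8]1Br`

`C[C:7]1=[C:8](Br)[C@@:9]2(C(F)(F)F)[C:1](=O)[O:11][C@@H:4]1[CH:10]=[CH:6]2>>O=[C:1]=[O:11].C[c:7]1[cH:4][cH:10][cH:6][c:9](C(F)(F)F)[c:8]1Br`

Read from left to right, both reactions drawn here are of one class: each is a retro-Diels-Alder loss of carbon dioxide from the bicyclic adduct of a 2-pyrone and an alkyne.

What stays the same in both reactions is the bicyclic frame and the way it comes apart. Each starting molecule is a bicyclic lactone: the bridgehead carbons C9 and C4 are linked by three bridges of two atoms each, and every ring of the frame has six atoms. One bridge is the ester unit, with C1 bound to C9, O11 bound to C4, and a carbonyl oxygen on C1. The second bridge is the double bond from C8 to C7, with bromine on C8 and a methyl group on C7. C8 is attached to C9 and C7 to C4. The third bridge is the double bond from C6 to C10, with C6 attached to C9 and C10 attached to C4; both carry hydrogen, as does C4.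

In the fluoro member and the trifluoromethyl member alike, two bonds break, C9-C1 and C4-O11, and none forms. The ester bridge leaves as carbon dioxide, and O11-C1 rises to a double bond. The atoms C9, C8, C7, C4, C10 and C6 remain as a benzene ring, the second product. Its methyl group, bromine and the group on C9 occupy three neighbouring ring positions.

The one change is that group on C9: a fluorine atom in the fluoro member, a trifluoromethyl group in the trifluoromethyl member. C9 is a reacting atom, and the group sits directly on it.

Which barrier is the lower is said only for gaps over 1.0 kcal/mol; either member's barrier starts from the reactant at its lowest located minimum; every barrier below is an electronic energy at B3LYP-D3(BJ)/def2-SVP; the energies in both media rest on the geometries optimised in the gas phase.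

In the gas phase one finds a barrier of 14.5 kcal/mol for the fluoro member and of 15.9 kcal/mol for the trifluoromethyl member; the gap is 1.4 kcal/mol, and the lower barrier is the fluoro member's.

In a conductor-like polarizable continuum model of toluene the barrier is 14.0 kcal/mol for the fluoro member and 15.6 kcal/mol for the trifluoromethyl member, a gap of 1.6 kcal/mol with the fluoro member as the lower.

Going from the gas phase to the conductor-like model of toluene, the barrier of the fluoro member moves by -0.5 kcal/mol, that of the trifluoromethyl member by -0.3 kcal/mol; with its sign, as the trifluoromethyl member's barrier less the fluoro member's, the gap reads +1.4 kcal/mol and then +1.6 kcal/mol: a move of 0.2 kcal/mol.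

Among 329 counted pairs that 247 reactions of the class form, a single barrier moves by a median of 0.5 kcal/mol, the gap of a pair by a median of 0.2 kcal/mol, signs left aside; eight of ten gaps stay within 0.4 kcal/mol; of the 129 pairs with a called gap in the gas phase the order is the same in the conductor-like model of toluene for 115, the other way round for none and too close to call for 14; this pair is among those counted.

Should a further pair of this class come up, the gap in the gas phase stands for the gap in the conductor-like model of toluene, give or take 0.4 kcal/mol in eight cases of ten; a single barrier is another matter: its median move, 0.5 kcal/mol, is at least twice the gap's, 0.2 kcal/mol; these numbers leave aside how near the continuum model comes to the truth.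

Worked on this pair: a move of 0.2 kcal/mol, within the allowance of 0.4 kcal/mol; the pair's order holds: the fluoro member has the lower barrier in the gas phase and in the conductor-like model of toluene.

How often such an estimate holds was counted on some computed cases of the class; for further cases it may hold less often.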